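`Cl[C:1]1=[CH:5]C[CH:3]=[CH:4]1.Fc1cccc([CH:9]=[O:7])c1`

I start with the structures. Chlorine sits on C1 of the five-membered ring, right next to C5. C3 and C5 are the two diene ends, and a methylene group links them. Each of C3 and C4 has one hydrogen. On the other partner, C9 is an aldehyde carbon with one hydrogen and a phenyl ring, and O7 is its oxygen. That phenyl ring has a fluorine meta to C9.

I write the step out: `Cl[C:1]1=[CH:5]C[CH:3]=[CH:4]1.Fc1cccc([CH:9]=[O:7])c1>>Fc1cccc([C@@H:9]2[C@@H:3]3C[C@@H:5]([C:1](Cl)=[CH:4]3)[O:7]2)c1`.

As drawn, from left to right, this step is a hetero-Diels-Alder reaction of a diene with a heterodienophile.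

Now I read the bonds off the product. Two new bonds appear: C3-C9 forms and C5-O7 forms. C9-O7 drops to a single bond. C1-C5 drops to a single bond, and so does C3-C4. C4-C1 rises to a double bond. The chlorine stays on a ring double bond, now one shared with C4.

Next I fix the geometry. The saddle point and the minima on both sides were optimised at B3LYP-D3(BJ)/def2-SVP. Every other level is a single point on those geometries. At the saddle point the reacting atoms form a ring of six atoms, and the shape is exo.

Three questions are open. How high is the barrier at the geometry's own level? What does each of the other levels give? How far does each of them stand from the geometry's own level?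

Unless something else is named, barriers are counted from the separated molecules and given in electronic energy, in the gas phase, at B3LYP-D3(BJ)/def2-SVP.

I begin with a barrier that comes to 19.2 kcal/mol in electronic energy above the separated molecules at B3LYP-D3(BJ)/def2-SVP in the gas phase. Now the other levels, one at a time. The first single point brings a barrier that comes to 26.3 kcal/mol in electronic energy above the separated molecules at B3LYP/6-31G(d)//B3LYP-D3(BJ)/def2-SVP in the gas phase. The second brings a barrier that comes to 18.1 kcal/mol in electronic energy above the separated molecules at B3LYP-D3(BJ)/6-31G(d)//B3LYP-D3(BJ)/def2-SVP in the gas phase. I turn to the third and find a barrier that comes to 23.0 kcal/mol in electronic energy above the separated molecules at B3LYP-D3(BJ)/def2-TZVP//B3LYP-D3(BJ)/def2-SVP in the gas phase. The last single point brings a barrier that comes to 23.4 kcal/mol in electronic energy above the separated molecules at ωB97X-D/6-311+G(d,p)//B3LYP-D3(BJ)/def2-SVP in the gas phase.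

Now the reaction energies, in the same order. I begin again at the geometry's own level, with a reaction energy that comes to -6.6 kcal/mol in electronic energy between the separate, relaxed molecules of the two sides at B3LYP-D3(BJ)/def2-SVP in the gas phase. The first single point brings a reaction energy that comes to 0.2 kcal/mol in electronic energy between the separate, relaxed molecules of the two sides at B3LYP/6-31G(d)//B3LYP-D3(BJ)/def2-SVP in the gas phase. The second brings a reaction energy that comes to -7.5 kcal/mol in electronic energy between the separate, relaxed molecules of the two sides at B3LYP-D3(BJ)/6-31G(d)//B3LYP-D3(BJ)/def2-SVP in the gas phase. The third brings a reaction energy that comes to -0.7 kcal/mol in electronic energy between the separate, relaxed molecules of the two sides at B3LYP-D3(BJ)/def2-TZVP//B3LYP-D3(BJ)/def2-SVP in the gas phase. The last brings a reaction energy that comes to -8.0 kcal/mol in electronic energy between the separate, relaxed molecules of the two sides at ωB97X-D/6-311+G(d,p)//B3LYP-D3(BJ)/def2-SVP in the gas phase.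

That leaves the third question, and I keep the same order of levels for it. I take the first shift: in electronic energy in the gas phase, the change from B3LYP-D3(BJ)/def2-SVP to B3LYP/6-31G(d)//B3LYP-D3(BJ)/def2-SVP raises the barrier, counted from the separated molecules, by 7.1 kcal/mol. Next, in electronic energy in the gas phase, the change from B3LYP-D3(BJ)/def2-SVP to B3LYP-D3(BJ)/6-31G(d)//B3LYP-D3(BJ)/def2-SVP lowers the barrier, counted from the separated molecules, by 1.1 kcal/mol. Then, in electronic energy in the gas phase, the change from B3LYP-D3(BJ)/def2-SVP to B3LYP-D3(BJ)/def2-TZVP//B3LYP-D3(BJ)/def2-SVP raises the barrier, counted from the separated molecules, by 3.8 kcal/mol. Finally, in electronic energy in the gas phase, the change from B3LYP-D3(BJ)/def2-SVP to ωB97X-D/6-311+G(d,p)//B3LYP-D3(BJ)/def2-SVP raises the barrier, counted from the separated molecules, by 4.2 kcal/mol.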